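On seeing the two structures, the forecaster thought of a cycloaddition in which a four-carbon chain and a carbonyl group would close a ring in a single event. The molecules are `C=CC(=C)F` and `O=Cc1cccs1`, and the product is `FC1=CC[C@H](c2cccs2)OC1`, a six-membered ring that holds one oxygen atom. In the labelled drawing, `F[C:2]([CH:1]=[CH2:4])=[CH2:5].c1csc([CH:8]=[O:9])c1>>F[C:2]1=[CH:1][CH2:4][C@H:8](c2cccs2)[O:9][CH2:5]1`, C4-C8 forms and C5-O9 forms. C4-C1 drops to a single bond, C2-C5 drops to a single bond, C8-O9 drops to a single bond, and C1-C2 rises to a double bond. The fluorine atom stands on C2, and the thiophene ring stands on C8.

Which of the new bonds would be shorter at the saddle point? The forecaster reasoned that the polarity of the carbonyl group would decide this. It reasoned that the diene end would attack the carbonyl carbon ahead of anything else, so the carbon-carbon bond should be the more developed of the two. The carbon-oxygen bond was expected to trail, and its length was expected to be considerably greater. The forecaster argued that the thiophene ring would spread the charge building up on the carbonyl carbon, which should widen that difference.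

How high would the climb be? The forecaster judged that a carbonyl group without a catalyst would be a poor partner for a simple diene. It reasoned that the loss of carbonyl pi bonding would be only partly repaid at the saddle point, so the reaction should be thermally demanding.

Where on the way from reactants to product would the saddle point lie? The forecaster thought that bond making overall would be roughly midway there, so the transition state should be central.

Now to the calculation, and to names for the two molecules: partner A is `[CH2:4]=[CH:1][C:2](=[CH2:5])F`, which bears C1, C2, C4 and C5, and partner B is `[O:9]=[CH:8]c1cccs1`, which bears C8 and O9. The reacting atoms form a ring of six atoms at the transition state, in the exo arrangement, and the path runs in one stage.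

The carbon-carbon distance comes up as the opening question of geometry. The optimised saddle point has C4-C8 at 2.14 Å at the transition state, and the same pair of atoms ends as C4-C8 at 1.54 Å at the product end of the path. The blind forecast of 2.02 Å for C4-C8 at the transition state came out 0.12 Å too short, which counts as a hit.

The second distance is that between carbon and oxygen. In the same structure the calculation finds C5-O9 at 1.91 Å, against C5-O9 at 1.41 Å at the product end of the path. For this bond, the blind forecast of 2.45 Å for C5-O9 at the transition state came out 0.54 Å too long. The guess that the carbon-oxygen bond would be the longer of the new bonds at the saddle point does not hold: it is the shorter.

What does the climb cost? A convention is needed for the energies: what follows is electronic energy at B3LYP-D3(BJ)/def2-SVP in the gas phase wherever nothing else is named, with each barrier counted from the separated molecules. The saddle point then stands at a barrier of 26.5 kcal/mol in electronic energy above the separated molecules at B3LYP-D3(BJ)/def2-SVP in the gas phase. On the height, the blind forecast of 26.0 kcal/mol for the barrier in electronic energy above the separated molecules at B3LYP-D3(BJ)/def2-SVP in the gas phase came out 0.5 kcal/mol too low, which counts as a hit.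

The climb can be split into what it costs to bend each molecule and what the bent molecules give back to one another. Bending the two partners takes an electronic distortion energy of partner A of 29.0 kcal/mol at B3LYP-D3(BJ)/def2-SVP in the gas phase and an electronic distortion energy of partner B of 13.3 kcal/mol at B3LYP-D3(BJ)/def2-SVP in the gas phase. Set against these is an electronic interaction energy of -15.9 kcal/mol between the two distorted partners at the transition state at B3LYP-D3(BJ)/def2-SVP in the gas phase.

How far have the bonds come at the saddle point? A word on the measures is due: charges are IAO charges and bond orders are Wiberg bond orders in the IAO basis. By these measures C4-C8 has covered 43% of the way to its product bond order at the transition state, and C5-O9 has covered 46% of the way to its product bond order. For the pair as a whole, the two forming bonds have made 45% of their change in bond order on average. Concerning the place of the saddle point on the way, the blind forecast that the transition state would be central holds: the transition state is central.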